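The bonds to make and break are all in this drawing: `C[C@H:9]1[CH:4]=[C:1](c2ccc(F)cc2)[CH2:7][S:2]1(=O)=O>>C/[CH:9]=[CH:4]/[C:1](c1ccc(F)cc1)=[CH2:7].O=[S:2]=O`. Start with what has to break. C9-S2 and C7-S2 break, and those are the two links that tie sulfur into the five-membered ring, one to the carbon bearing the methyl group and one to the methylene carbon. Both oxygens stay on sulfur, so the fragment that leaves is sulfur dioxide.

Now the carbon side. The reactant has one carbon-carbon double bond, C4-C1, with the fluorophenyl group on C1 and one hydrogen on C4. C4-C1 drops to a single bond. C9-C4 rises to a double bond, and C1-C7 rises to a double bond. Walk along the chain and the bookkeeping comes out right: C9, C4, C1 and C7 are joined in the same sequence on both sides of the arrow, and one double bond in the middle of that chain has become two double bonds at its ends, which makes the product a diene. Nothing gets made here in the sense of two atoms joined that were apart, and no hydrogen moves.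

The substituents ride along. The methyl group stays on C9, the fluorophenyl group stays on C1, and C7 ends up as a terminal methylene. C9 is a stereocentre in the ring as drawn; in the diene it is a double-bond carbon, and C9-C4 is drawn trans. All of this belongs to one step, with one saddle point between the ring and the two products. The question left is how high that saddle point stands.

Each number in a solvent rests on single points at the gas-phase geometries, in electronic energy at B3LYP-D3(BJ)/def2-SVP, and is set against the gas phase; the barrier is counted from the minimum at the reactant end of the path; up to 0.5 kcal/mol counts as about the same. The calculation finds a barrier of 19.5 kcal/mol in the gas phase for this step. For acetonitrile, the conductor-like model raises the barrier by 0.4 kcal/mol; SMD raises it by 0.5 kcal/mol: both count as about the same as in the gas phase. For toluene, the conductor-like model raises the barrier by 0.3 kcal/mol; SMD raises it by 0.2 kcal/mol: both count as about the same as in the gas phase. Acetonitrile and toluene leave the barrier about where the other does, 0.1 kcal/mol apart, both in the conductor-like model. Charges are IAO charges. The labelled atoms are the ring carbons C9, C4, C1 and C7 and the ring sulfur S2, and the bonds that change at them are C9-S2 and C7-S2, which break, C9-C4 and C1-C7, which rise to double bonds, and C4-C1, which drops to a single bond. The labelled atoms bear 0.60 e less charge, whatever its sign, at the transition state than at the reactant end of the path. In every 100 steps computed alike whose labelled atoms bear over 0.10 e less charge, signs aside, at the transition state, acetonitrile in the conductor-like model lowers the barrier in 31, raises it in 34 and leaves it about the same in 35: this step belongs to the 35 with about the same barrier; in SMD acetonitrile leaves this step's barrier about the same. This step's gas-phase barrier is better taken from ωB97M-V/def2-TZVP, which on the same geometries gives 32.2 kcal/mol.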